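What sits on the reacting atoms as drawn? Here is the step: `CCOC(=O)[C@H](C)[c:5]1[n:2][s:7][c:9](=O)[o:8]1>>CCOC(=O)[C@H](C)[C:5]#[N+:2][S-:7].O=[C:9]=[O:8]`. As drawn, from left to right, this step is a loss of carbon dioxide from a 1,3,4-oxathiazol-2-one to a nitrile sulfide.

Start on the left, where you see one molecule with a five-membered ring. Going round it, you meet C5, N2, S7, C9 and O8, and O8 is bonded back to C5. What does C5 carry outside the ring? One carbon, a stereocentre bearing a hydrogen, a methyl group and an ethyl ester group. And C9? It bears a carbonyl oxygen outside the ring, and its ring neighbours are S7 and O8. Now turn to the right, where you find two molecules. One is carbon dioxide, built from C9, O8 and that carbonyl oxygen. The other is the nitrile sulfide, a chain of C5, N2 and S7 with the ester-bearing stereocentre on C5. Which bonds are gone? C5-O8 and S7-C9 break, and no bond joins a new pair of atoms. What changes in the drawing of the remaining bonds? C9-O8 rises to a double bond, and C5-N2 is drawn as a triple bond. N2 bears a formal positive charge and S7 a formal negative charge.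

The comparison is of electronic energies in the gas phase; one set of geometries, optimised at B3LYP-D3(BJ)/def2-SVP, serves both levels; a reaction energy is the difference between the separate, relaxed molecules of the two sides. From B3LYP-D3(BJ)/def2-SVP to ωB97M-V/def2-TZVP this step's reaction energy goes from 17.4 kcal/mol to 23.5 kcal/mol: the reaction energy shifts by +6.1 kcal/mol. Among the 261 steps counted for this class, the same change of level shifts the reaction energy by +7.5 kcal/mol in the median, by +6.1 kcal/mol to +9.0 kcal/mol in eight of ten; this step is among those counted and lies at the lower end of that span. With a further step of this class in hand, the reaction energy at ωB97M-V/def2-TZVP is estimated as the one at B3LYP-D3(BJ)/def2-SVP plus 7.5 kcal/mol, usually to within 1.5 kcal/mol, that span's farthest reach from its median; that margin is on the change of level alone. This step by the rule: 17.4 kcal/mol plus 7.5 kcal/mol comes to 24.9 kcal/mol; the value computed at ωB97M-V/def2-TZVP is 23.5 kcal/mol, 1.4 kcal/mol away, inside the margin.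

How often such an estimate holds was counted on some computed cases of the class; for further cases it may hold less often.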